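I start at the hydroxyl end of this drawing: `Oc1ccc2c(c1)OC=C([CH2:7][N:1]1[CH2:5][CH2:3][N:4]([CH:8](c3ccc(F)cc3)c3ccc(F)cc3)[CH2:2][CH2:6]1)O2`. A hydroxyl group sits on a benzene ring. That ring shares an edge with a six-membered ring holding two oxygen atoms and one carbon-carbon double bond. One carbon of that double bond, bonded to an oxygen, carries C7. C7 is a methylene link, and it leads me to N1. N1 belongs to a piperazine ring. Both energies and geometries rest on a neural network potential named OrbMol v2. I walk round the ring, atom by atom: N1-C5, C5-C3, C3-N4, N4-C2, C2-C6, C6-N1. What happens here is a piperazine ring moving out of its chair. All four ring carbons are methylene groups. Both nitrogens carry a substituent. N1 holds C7, with the fused ring system behind it. N4 holds C8, a single carbon bearing two phenyl rings, each with a fluorine opposite the bond to C8.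

The drawing leaves me with questions. Which chair do I begin from, with which group axial? Where does the ring go? Does its pucker change on the way? Which nitrogen opens its angles at the transition state, N1 or N4? What does the motion cost?

The chair is the one in which C8 on N4 is axial and C7 on N1 is equatorial. The path starts from this chair, which need not be the lower one. From the chair the ring moves to a boat-like form. The total pucker of the ring is 0.55 Å in the chair, 0.55 Å in the transition structure and 0.68 Å in the boat-like form. I look at the nitrogens next, taking N4 first. At the transition state the sum of the three bond angles at N4 comes to 337°; it is about 335° in the chair and about 335° in the boat-like form. Now I turn to the atom that carries C7. The total of the bond angles around N1 is about 335° in the chair, 354° in the transition structure and about 350° in the boat-like form. I have the shapes at all three points, and I want the energies. The potential approximates ωB97M-V with def2-TZVPD. I set up my scale before I read anything off it. The zero is the starting minimum, with gas-phase electronic energy. The ring pays a barrier of 7.1 kcal/mol. One starting conformer lies behind the barrier. Counted from the start, the final form is 3.8 kcal/mol higher. I also note a return barrier of 3.3 kcal/mol. This is the first leg of a ring inversion; the way on to the other chair was not computed.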